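`C1C[CH2:6][O:2][CH:9]=N1`

The ring of atoms in which the bonds change has four members, C6, H6, C9 and O2, at the saddle point of the step `C1C[CH2:6][O:2][CH:9]=N1>>C(C[CH:6]=[O:2])N=[CH2:9]`. A class here gathers steps in which the same bonds change; in this step a carbon-hydrogen bond forms, a carbon-hydrogen bond breaks, a carbon-oxygen bond breaks and a carbon-oxygen single bond becomes a double bond; its fellow members are steps that start from one molecule, from two public data sets, recomputed here. Of a structure only the changing bonds, and which of them have an atom in common, decide on membership; 9 non-hydrogen atoms is the largest member's size. The reactant is a six-membered ring of four carbons, one oxygen and one nitrogen. C6 is a methylene carbon: it bears H6 and one further hydrogen, and it is joined to O2 and to a second ring methylene group, which is joined to a third, and that one to the ring nitrogen. C9 lies between O2 and that nitrogen: it bears one hydrogen, a single bond to O2 and a double bond to the nitrogen. O2 is the atom that C6 and C9 have in common. In the step, C6-H6 breaks and C9-H6 forms. O2-C9 breaks in the same step, so the ring opens, and C6-O2 rises to a double bond. The product is an open chain with an aldehyde at one end and an imine at the other: C6 is the aldehyde carbon, bearing one hydrogen and the double bond to O2, and C9 is the methylene end of the imine, bearing two hydrogens, one of them the former H6. The two barriers are taken from the minimum at the reactant end of the path; one level serves throughout, B3LYP-D3(BJ)/def2-SVP in the gas phase, for geometries and harmonic frequencies too; in this class one molecule passes through the saddle point. A barrier with zero-point energy is the electronic barrier plus the change in the energy that vibrations retain at absolute zero. A correction of -4.9 kcal/mol leads from this step's barrier of 85.9 kcal/mol in electronic energy to 81.0 kcal/mol with zero-point energy. Over 63 counted steps of the class: a median correction of -4.3 kcal/mol, -5.5 kcal/mol to -3.4 kcal/mol for four in five; this step's correction lies inside that range. With only the electronic barrier of a further step in hand: take off 4.3 kcal/mol, keep 1.2 kcal/mol as margin; at least four of five counted steps lay inside. Here: 81.6 kcal/mol with the median correction, 81.0 kcal/mol by the calculation: 0.6 kcal/mol apart, inside the margin.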